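The question: for the step `C=CC[N+:8](=[CH2:9])[O-:4].COC(OC)[CH:6]=[CH2:1]>>C=CC[N:8]1[CH2:9][C@@H:6](C(OC)OC)[CH2:1][O:4]1`, how high is the barrier, how long are the two forming bonds at the transition state, and what is the look of that transition state?

The forecaster could see the structures, the bonds that change, the level, the medium and what was asked, and it could see no number of the calculation. The step drawn here, read from left to right, is a 1,3-dipolar cycloaddition of a nitrone to an alkene. Partner A is `C=CC[N+:8](=[CH2:9])[O-:4]`, which bears O4, N8 and C9, and partner B is `[CH2:1]=[CH:6]C(OC)OC`, which bears C1 and C6.

Partner A carries an allyl group on N8, which is bonded to O4 and doubly bonded to C9. N8 bears a formal positive charge and O4 a formal negative charge in partner A, and both are neutral in the product. Partner B is a terminal alkene, C6 joined doubly to C1, and C6 bears the dimethoxymethyl group. Two bonds form, C9-C6 and O4-C1, and the product holds a ring of five atoms: N8, C9, C6, C1 and O4. C9-N8 drops to a single bond, and C6-C1 drops to a single bond. The product keeps the alkene of the allyl group untouched, so only one of the two alkenes in the drawn reactants reacts.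

The forecaster judged that the dimethoxymethyl group would pull on the alkene only mildly by induction and would not conjugate with it. The forecaster reasoned that partner B would therefore behave close to an unactivated terminal olefin. It reasoned that partner A would be an ordinary nitrone without activating groups. From such a pair the forecaster expected a barrier with no help from activation on either side. The forecaster reasoned from nitrone additions to simple alkenes for the lengths. It expected the carbon-oxygen distance at the transition state to be somewhat longer than the carbon-carbon distance. The forecaster reasoned that both forming bonds would stay short of their final lengths and that the ring closure would release energy. The forecaster concluded that the transition state would be early.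

The energies come next. Unless something else is named, barriers are counted from the complex of the two partners and given in electronic energy with zero-point energy, in the gas phase, at ωB97M-V/def2-TZVP//B3LYP-D3(BJ)/def2-SVP. Seen from the separated molecules, the first figure is a barrier of 4.3 kcal/mol in electronic energy above the separated molecules at B3LYP-D3(BJ)/def2-SVP in the gas phase. The barrier that the question asks for comes out as a barrier of 16.2 kcal/mol in electronic energy with zero-point energy above the complex of the two partners at ωB97M-V/def2-TZVP//B3LYP-D3(BJ)/def2-SVP in the gas phase. The blind forecast of 16.0 kcal/mol for the barrier in electronic energy with zero-point energy above the complex of the two partners at ωB97M-V/def2-TZVP//B3LYP-D3(BJ)/def2-SVP in the gas phase proved 0.2 kcal/mol too low, which counts as a hit.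

What does the climb cost each partner at the saddle point? The electronic distortion energy of partner A at B3LYP-D3(BJ)/def2-SVP in the gas phase, 14.7 kcal/mol, is larger than that of partner B, 9.8 kcal/mol. Set against these two costs stands an electronic interaction energy of -20.3 kcal/mol between the two distorted partners at the transition state at B3LYP-D3(BJ)/def2-SVP in the gas phase. The path runs in one stage. Over the whole step the calculation reports a -27.2 kcal/mol reaction energy in electronic energy with zero-point energy between the minima at the two ends of the path at ωB97M-V/def2-TZVP//B3LYP-D3(BJ)/def2-SVP in the gas phase.

The geometry of the saddle point comes next, with the carbon-carbon bond in view. The optimised structure has a C9-C6 distance of 2.17 Å at the transition state. The forecast of 2.20 Å for C9-C6 proved 0.03 Å too long, which counts as a hit. The ring's other new link shows an O4-C1 distance of 2.09 Å. The forecast of 2.35 Å for O4-C1 proved 0.26 Å too long. The finished ring then has a C9-C6 distance of 1.56 Å at the product end of the path and an O4-C1 distance of 1.43 Å.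

How far have the bonds come at the saddle point? By bond order is meant the Wiberg bond order in the IAO basis, by charge the IAO charge, at B3LYP-D3(BJ)/def2-SVP. The two new bonds carry a C9-C6 bond order of 0.39 at the transition state and an O4-C1 bond order of 0.37. The partners' existing bonds carry a C9-N8 bond order of 1.37, a C6-C1 bond order of 1.50 and an N8-O4 bond order of 1.22. On the partners as wholes the calculation places a net charge of 0.01 e on partner A at the transition state and a net charge of -0.01 e on partner B at the transition state. For C9 the path runs from a charge of -0.28 e on C9 at the reactant end of the path to a charge of -0.19 e on C9 at the transition state. For O4 it runs from a charge of -0.49 e on O4 at the reactant end of the path to a charge of -0.42 e on O4 at the transition state. C9-C6 has made 40% of its change in bond order, and O4-C1 has made 37% of its change in bond order. The two forming bonds have made 39% of their change in bond order on average. At the transition state, C9-C6 and O4-C1 are about equally far along. The blind forecast that the transition state would be early holds: this is an early transition state.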